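`[H]/N=[CH:3]\[C:1](N)=[CH:8]/C`

C1-H3, C3-C8, C3-H3: which of these have to be made, and which broken? Read them off the reaction as drawn: `[H]/N=[CH:3]\[C:1](N)=[CH:8]/C>>[H]/N=[C:3]1\[CH:1](N)[CH:8]1C`. In this step, as in every member of its class, a carbon-carbon bond forms, a carbon-hydrogen bond forms, a carbon-hydrogen bond breaks and a carbon-carbon double bond becomes a single bond; the members are steps that start from one molecule, all from a public data set and recomputed here. The class takes in which changing bonds share an atom and leaves out all else in a structure; in size the members go up to 9 non-hydrogen atoms.

What do you have in front of you on the left? An open chain of carbon atoms with an imine at one end. C3 carries the imine nitrogen, which has its own hydrogen, and it also carries H3 and is joined to C1. C1 carries an amino group and is double-bonded to C8. C8 carries one hydrogen and a methyl group. Where does H3 go? C3-H3 breaks and C1-H3 forms, on the neighbouring carbon. And which bond closes on the carbon skeleton? C3-C8 forms, between the two carbons that C1 joins in the chain, and C1-C8 drops to a single bond. At the saddle point the reacting atoms form a ring of four atoms. On the right you find a new ring of three carbons, C1, C3 and C8. In it, C3 bears the imine nitrogen as its one substituent, C1 the amino group and H3, and C8 one hydrogen and the methyl group.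

The two barriers are taken from the minimum at the reactant end of the path; one level serves throughout, B3LYP-D3(BJ)/def2-SVP in the gas phase, for geometries and harmonic frequencies too; in this class one molecule passes through the saddle point. No vibration is ever at rest; what all of them keep at absolute zero is the zero-point energy, and its change enters the barrier. This step has an electronic barrier of 90.1 kcal/mol; with zero-point energy it stands at 86.1 kcal/mol: a correction of -4.0 kcal/mol. Counted over 53 of the class's steps, the correction has a median of -3.5 kcal/mol; the middle four fifths reach from -4.1 kcal/mol to -2.7 kcal/mol; the step told here lies inside that range. To estimate a further step of this class, take 3.5 kcal/mol off its electronic barrier and expect to be within 0.8 kcal/mol, as for at least four in five counted steps. Checked on this step itself: 86.6 kcal/mol from the rule, 86.1 kcal/mol from the calculation, a distance of 0.5 kcal/mol, inside the margin.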